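On seeing `Nc1ccc[nH]1` and `NC1=CC=[C-][NH2+]1` side by side, the forecaster thought of a hydrogen shift between two neighbouring ring atoms. The labelled reaction is `Nc1cc[cH:4][nH:5]1>>NC1=CC=[C-:4][NH2+:5]1`. H4 sits on the ring carbon C4 next to the ring nitrogen N5, which already carries one hydrogen. C4-H4 breaks and N5-H4 forms. As drawn, the product has a positive formal charge on N5 and a negative one on C4.

What would such a product cost? The forecaster reasoned that the negative charge on C4 would have nowhere to spread. It reasoned that the lone pair of the nitrogen would be used up by the new bond to H4, so that the stabilization of the ring should be lost. The amino group on the other carbon next to nitrogen was expected to give no help. The forecaster concluded that the product should lie very high in energy.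

What would the passage look like? The forecaster pictured a tight arrangement of three centres, with H4 bridging two atoms that are themselves bonded. It expected such a shift to carry a large intrinsic cost, and it expected the energy of the product to come on top of that. From the two contributions the forecaster guessed a barrier beyond that of an ordinary proton transfer.

Where on the path would the saddle point stand? The forecaster argued that a step toward so costly a product should have a transition state resembling the product. The bond from H4 to carbon should then be considerably stretched, and the bond from H4 to nitrogen should be close to its final length.

Now the calculation, geometry to begin with. The reacting atoms form a ring of three atoms at the saddle point, and the path has a single stage. The calculation gives C4-H4 at 1.09 Å at the reactant end of the path and N5-H4 at 1.03 Å at the product end of the path as the reference lengths. At the saddle point it gives lengths of 1.16 Å for N5-H4 and 1.42 Å for C4-H4 at the transition state.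

How far have the bonds changed there? One convention is needed: by bond order is meant the Wiberg bond order in the IAO basis, by charge the IAO charge, at B3LYP-D3(BJ)/def2-SVP. The calculation finds a bond order of 0.53 for N5-H4 at the transition state and a bond order of 0.34 for C4-H4. In terms of progress, the two forming and breaking bonds have made 63% of their change in bond order on average. As for the sequence, C4-H4 and N5-H4 are about equally far along at the transition state. The bond between the two ring atoms shows a bond order of 0.89 for C4-N5 at the transition state.

Where does the charge go? For the carbon the calculation gives a charge of -0.12 e on C4 at the reactant end of the path and then a charge of -0.34 e on C4 at the transition state. The migrating hydrogen has a charge of 0.14 e on H4 at the reactant end of the path and then a charge of 0.28 e on H4 at the transition state.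

How high is the passage? For the energies, barriers are counted from the minimum at the reactant end of the path; unless something else is named they are given in electronic energy, in the gas phase, at ωB97M-V/def2-TZVP//B3LYP-D3(BJ)/def2-SVP. The calculation gives a barrier of 89.7 kcal/mol in electronic energy above the minimum at the reactant end of the path at ωB97M-V/def2-TZVP//B3LYP-D3(BJ)/def2-SVP in the gas phase. For the step as a whole it gives a reaction energy of 76.9 kcal/mol in electronic energy between the minima at the two ends of the path at ωB97M-V/def2-TZVP//B3LYP-D3(BJ)/def2-SVP in the gas phase.

The guesses can now be taken one by one. On the forming bond, the blind forecast of 1.24 Å for N5-H4 at the transition state came out 0.08 Å too long, which counts as a hit. On the breaking bond, the forecast of 1.36 Å for C4-H4 came out 0.06 Å too short, which counts as a hit. On the place of the saddle point, the blind forecast that the transition state would be late holds: the saddle point is late. On the height, the blind forecast of 72.0 kcal/mol for the barrier in electronic energy above the minimum at the reactant end of the path at ωB97M-V/def2-TZVP//B3LYP-D3(BJ)/def2-SVP in the gas phase came out 17.7 kcal/mol too low.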